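The drawing tells you what sits around the reacting atoms: `O[C@@H]1[C@]2(C)[C@H]([C@H]3[C@H](CC2)c2c(CC3)ccc(=O)c([c:8]2)OC[CH:2]=[CH2:3])CC1>>c12[c:8]([CH2:3][CH:2]CO2)c2c(CC[C@H]3[C@H]4[C@]([C@H](CC4)O)(C)CC[C@H]23)ccc1=O`. C8 carries the unpaired electron. One neighbour of C8 bears an oxygen, and the other is a ring-fusion carbon shared with the next ring. The oxygen holds an allyl group: a methylene links it to C2, and C3 is the terminal alkene carbon. Elsewhere, the seven-membered ring also carries a ketone. As drawn, the step is an attack of an aryl radical on an allyl group that makes a six-membered ring. One bond forms, C3-C8, and C3-C2 falls to a single bond. In the product the unpaired electron sits on C2.

The forecaster reasoned that a sigma radical at C8 should add readily to an alkene. The forecaster thought that the short tether would make it awkward for the radical orbital to reach C3. The forecaster assumed that the allyl chain would have to twist. It reasoned that freezing the rotors of that chain should add to the free energy. The forecaster argued that trading a weak pi bond and an unstable radical for a strong sigma bond should release a lot of energy. The forecaster concluded that the transition state should be early, with a long forming bond.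

What do the structures look like? The new bond shows C3-C8 measuring 2.23 Å at the saddle point and a C3-C8 distance of 1.52 Å in the path's last minimum. On that distance: the blind guess of 2.30 Å for C3-C8 at the saddle turned out 0.07 Å too long. The alkene carbons show C3-C2 measuring 1.32 Å in the path's first minimum, then a C3-C2 distance of 1.35 Å at the saddle point and a C3-C2 distance of 1.49 Å at the path's product end.

How high is the climb? Here gas-phase free energy (low modes treated after Grimme, 1 atm and 298 K) is meant, measured from the minimum on the reactant side. The source of coordinates and energies is OrbMol v2, a neural network potential. The calculation puts the step at a barrier of 10.9 kcal/mol. The blind guess of 9.0 kcal/mol for the barrier turned out 1.9 kcal/mol too low. Product against reactant, the step comes with a reaction energy that comes to -20.8 kcal/mol from one end of the path to the other. The barrier belongs to one initial conformer. The potential imitates ωB97M-V with def2-TZVPD.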